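What barrier does the step `C(#N)c1ccc(cc1)NC(c1cc(c(-c2ccccc2)[c:6]c1OC[CH:1]=[CH2:3])Cl)=O>>N#Cc1ccc(NC(=O)c2cc(Cl)c(-c3ccccc3)[c:6]3[CH2:3][CH:1]COc23)cc1` have, and how long is the forming bond at its transition state? C6, drawn as the radical centre, has two ring neighbours: the carbon bearing the phenyl group and the carbon bearing the oxygen of the allyl group. The chloro group sits on the next carbon beyond the phenyl-bearing one, and the amide group on the next carbon beyond the oxygen-bearing one. In the allyl group, C1 is bonded to the methylene next to oxygen, and C3 is the terminal methylene of the double bond.

The drawing shows a closure of a six-membered ring by an aryl radical at an allyl group. C3-C6 forms, C3-C1 falls to a single bond, and in the product the radical centre sits on C1.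

From the structures one would expect an early transition state, since an aryl radical should be very reactive and trading a pi bond for a carbon-carbon sigma bond should release much energy. The forecaster reasoned that the short tether would add to the intrinsic barrier of the addition. The forecaster judged that the phenyl, chloro and amide groups would matter little. The forecaster assumed that freezing the rotations of the tether would add a free-energy cost. An early transition state should leave the forming C3-C6 bond long, and the forecaster reasoned that the tether would limit its length.

The alkene shows C3-C1 of length 1.32 Å at the start of the path. Next come a C3-C6 distance of 2.33 Å at the transition state and a C3-C1 distance of 1.34 Å in the transition state. The guess of 2.31 Å for C3-C6 lay 0.02 Å too short.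

The scale is gas-phase free energy (1 atm, 298 K, low modes treated after Grimme), from the minimum on the reactant side. The coordinates and energies rest on OrbMol v2, which is a neural network potential. The step has a 6.8 kcal/mol barrier. The blind forecast of 8.5 kcal/mol for the barrier lay 1.7 kcal/mol too high. A single initial conformer lies behind the barrier.

The closed ring carries C3-C6 measuring 1.51 Å at the product end of the path and a C3-C1 distance of 1.48 Å at the product end. The balance of the step is a -37.5 kcal/mol reaction energy, from start to end of the path. The potential was built to copy ωB97M-V with def2-TZVPD.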